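The forecaster saw the two drawn structures, the list of bonds that change, and the method and medium to be used. It saw no geometry, no energy and no charge from the calculation. The reactant `NC[NH:2][O:3][CH2:8]O` is an open chain in which N2 carries an aminomethyl group and one hydrogen and is joined to O3. O3 in turn carries the methylene carbon C8, and C8 bears a hydroxyl group. In the product `NC[N@@H+:2]([O-:3])[CH2:8]O` the same carbon sits on nitrogen, N2 is drawn with a formal positive charge and O3 with a formal negative one. The drawn change is a shift of C8 between two neighbouring atoms: C8-N2 forms and C8-O3 breaks, while N2 and O3 stay joined on both sides.

The forecaster reasoned that a charge-separated product with nothing around it to stabilise it would lie above the neutral ether. It argued that a climb of this kind would put the transition state close to the product. From the structures one would therefore expect the new bond to nitrogen to be fairly developed at the saddle point and the old bond to oxygen to be considerably stretched. The forecaster pictured C8 bridging N2 and O3 in a three-membered arrangement, with cation-like character on the migrating carbon. It thought that the hydroxyl group on C8 would feed lone-pair density into that carbon, and that the aminomethyl group would make N2 a somewhat readier acceptor. Even with this help the forecaster expected the cramped bridging geometry, the lost carbon-oxygen bond and the costly product to make the barrier high for a rearrangement of a neutral molecule.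

The geometry comes before the energy. In the optimised structures the breaking bond starts from a C8-O3 distance of 1.41 Å at the reactant end of the path, and the saddle point shows a C8-O3 distance of 1.93 Å at the transition state. On this bond, the forecast of 2.05 Å for C8-O3 is 0.12 Å longer than the calculated value and counts as a hit. The forming bond is found with a C8-N2 distance of 1.87 Å, on its way to a C8-N2 distance of 1.50 Å at the product end of the path. The blind forecast of 1.85 Å for C8-N2 at the transition state is 0.02 Å shorter than the calculated value and counts as a hit.

For the energy a convention is needed: what follows is electronic energy at ωB97M-V/def2-TZVP on geometries from B3LYP-D3(BJ)/def2-SVP in the gas phase wherever nothing else is named, with each barrier counted from the minimum at the reactant end of the path. The shift of C8 is computed to have a barrier in electronic energy above the minimum at the reactant end of the path at ωB97M-V/def2-TZVP//B3LYP-D3(BJ)/def2-SVP in the gas phase that comes to 71.5 kcal/mol. Regarding its height, the blind forecast of 52.0 kcal/mol for the barrier in electronic energy above the minimum at the reactant end of the path at ωB97M-V/def2-TZVP//B3LYP-D3(BJ)/def2-SVP in the gas phase lies 19.5 kcal/mol under the calculated value.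

What remains is where on the path the saddle point lies. For this question the bond orders are of Wiberg's kind, in the IAO basis and the charges are IAO charges, at B3LYP-D3(BJ)/def2-SVP. The calculation finds a C8-N2 bond order of 0.43 at the transition state and a C8-O3 bond order of 0.35. The two forming and breaking bonds have made 58% of their change in bond order on average. As to the position, the blind forecast that the transition state would be late does not hold: the transition state is central.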